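`c1coc([C:8](=[O:2])[SiH3:5])n1>>c1coc([C:8][O:2][SiH3:5])n1`

`c1ccc([C:8](=[O:2])[SiH3:5])cc1>>c1ccc([C:8][O:2][SiH3:5])cc1`

The two reactions shown share their class: either one, taken from left to right as drawn, is a 1,2-shift of silicon from carbon to oxygen in an acylsilane.

Same core in both reactions: the bond changes sit on three atoms, C8, O2 and Si5, and the labels mean the same thing in each. Left-hand side of the oxazol-2-yl member: C8 is double-bonded to O2 and carries Si5 and the ring. The phenyl member's left-hand side has that arrangement with its own ring. Right-hand side, for each member: Si5 sits on O2, and C8 has two neighbours, O2 and the ring. New on the right: the Si5-O2 bond. Gone: the Si5-C8 bond. C8-O2 drops to a single bond. The one changed group is the ring on C8. In the oxazol-2-yl member it is a five-membered ring with one oxygen and one nitrogen, joined through the carbon between those two; in the phenyl member, a six-membered carbon ring. On both sides of each reaction, that group stands directly on C8, an atom whose bonds change.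

Which member has the lower, that is the more negative, reaction energy is said only for differences above 1.0 kcal/mol; for both members the reaction energy is taken between the reactant and the product, each at its lowest located minimum, right-hand side less left-hand side; structures are not part of the comparison: reactants and products are those of B3LYP-D3(BJ)/def2-SVP, and so are the harmonic frequencies; the reaction energies compared come from the single level B3LYP-D3(BJ)/def2-SVP, for the gas phase; in the free energies the temperature is 298.15 K and each molecule is an ideal gas at 1 atm.

The oxazol-2-yl member has a reaction energy of 34.6 kcal/mol in electronic energy, the phenyl member one of 32.9 kcal/mol, so that the phenyl member lies 1.7 kcal/mol lower.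

For the reaction energy in free energy the calculation returns 34.0 kcal/mol for the oxazol-2-yl member and 32.8 kcal/mol for the phenyl member; the two differ by 1.2 kcal/mol, with the phenyl member the lower.

On paper, the phenyl member's reaction forwards and the oxazol-2-yl member's backwards add up to an exchange, whose energy is the phenyl member's reaction energy less the oxazol-2-yl member's.

On going from electronic energy to free energy the reaction energy of the oxazol-2-yl member shifts by -0.6 kcal/mol, the one of the phenyl member by -0.1 kcal/mol; that takes the difference from -1.7 kcal/mol to -1.2 kcal/mol: a change of 0.5 kcal/mol.

For 98 pairs from 80 reactions of the class, a reaction energy shifts by 0.8 kcal/mol in the median, a difference by 0.4 kcal/mol (sizes only); eight in ten differences change by 0.6 kcal/mol at most; a lower member can be named in electronic energy in 47 pairs: in free energy the same member is lower in 41, the other in none, and the call is too close in 6; that count includes this pair.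

Given a further pair from this class, take the difference as it stands in electronic energy and use that value in free energy: eight pairs out of ten stay within 0.6 kcal/mol; of the 47 ranked pairs the ranking survives in 41; for a single reaction energy the median shift is 0.8 kcal/mol, two times the difference's 0.4 kcal/mol or more; the accuracy of the harmonic treatment is not what these counts test.

In this pair the difference changes by 0.5 kcal/mol, within the rule's 0.6 kcal/mol; the phenyl member stays the lower member, in electronic energy and in free energy.

How often such an estimate holds was counted on some computed cases of the class; for further cases it may hold less often.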